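In `Br[c:9]1o[cH:1][cH:3][cH:8]1.C=CC(=O)[CH:5]=[CH2:2]>>C=CC(=O)[C@@H:5]1[C@:9]2(Br)O[C@@H:1]([CH:3]=[CH:8]2)[CH2:2]1` the bonds to be made are C9-C5 and C1-C2, and none is broken outright; C8-C3, C9-C8, C3-C1 and C5-C2 change their order. As drawn, from left to right, this step is a Diels-Alder reaction. One partner is the bromofuran `Brc1ccco1`, labelled `Br[c:9]1o[cH:1][cH:3][cH:8]1`. Its five-membered ring holds one oxygen, which joins C9 to C1, and C8 and C3 complete the ring. C9 carries the bromine and no hydrogen, while C1, C3 and C8 each carry one hydrogen. The other partner is the ketone `C=CC(=O)C=C`, labelled `C=CC(=O)[CH:5]=[CH2:2]`, in which the carbonyl carbon bears two vinyl groups. Only one of these reacts: C5 is bonded to the carbonyl carbon and carries one hydrogen, and C2 is its methylene end. The carbonyl group and the second vinyl group take no part in the bond changes as drawn. On the furan side, C9-C8 drops to a single bond, C3-C1 drops to a single bond, and C8-C3 rises to a double bond. On the ketone side, C5-C2 drops to a single bond. At the saddle point the reacting atoms form a ring of six atoms, and the transition state is exo, with the carbonyl group s-cis to the reacting C5-C2 double bond. The product `C=CC(=O)[C@H:5]1[CH2:2][C@@H:1]2[CH:3]=[CH:8][C@@:9]1(Br)O2` has a new six-membered carbon ring, C9, C5, C2, C1, C3 and C8, bridged by the oxygen between C9 and C1. C9 now bears the bromine, the oxygen and C5; C1 bears the oxygen, C2 and one hydrogen; C5 bears the carbonyl group with its vinyl group, and C2 is a methylene group between C5 and C1. On geometries from B3LYP-D3(BJ)/def2-SVP throughout: electronic energies in the gas phase, with barriers from the separated molecules. At B3LYP-D3(BJ)/def2-SVP this step's barrier is 13.2 kcal/mol, at ωB97M-V/def2-TZVP 18.0 kcal/mol: a move by +4.8 kcal/mol. Over 3,831 steps of the class, computed alike, that change has a median of +6.7 kcal/mol; its middle eight tenths run from +4.2 kcal/mol to +8.0 kcal/mol: this step lies inside that span. The barrier at B3LYP-D3(BJ)/def2-SVP with the class's median added came within 2.5 kcal/mol of the barrier at ωB97M-V/def2-TZVP in eight of ten or more of these steps: allow for as much on a next step of the class. For this step the sum is 19.9 kcal/mol and the barrier at ωB97M-V/def2-TZVP 18.0 kcal/mol: 1.9 kcal/mol apart, within the allowance.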